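Which bonds have to be made and broken to get from the left side to the right side of `C[C:9]#[N+:1][CH-:8]/[C:3](C)=[N:6]/C1CCCC1>>C[c:9]1[n:1][cH:8][c:3](C)[n:6]1C1CCCC1`?

As drawn, from left to right, this step is a ring closure of a C-imidoyl nitrile ylide to an imidazole.

The one bond to make is C9-N6, and it closes the ring. Nothing has to be broken outright: every pair of atoms bonded in the reactant is still bonded in the product. Some bonds change their drawn order instead. Reading the product in one Kekulé form, C9-N1 drops from a triple to a double bond, C3-N6 drops to a single bond, and C8-C3 rises to a double bond. The reactant is an open chain. C9 carries a methyl group and is joined to N1, which has a formal positive charge. N1 is joined to C8, which has a formal negative charge and one hydrogen. C8 is joined to C3, which carries a second methyl group and is joined to N6. N6 carries a cyclopentyl group. The product is an imidazole with no formal charges, and its five ring atoms run C9, N1, C8, C3, N6 and back to C9. In it, N6 has C9, C3 and the cyclopentyl group as its three partners.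

Each reaction energy is taken between the reactant and the product, each at its lowest located minimum; only the level of the energy changes: the geometries are those of B3LYP-D3(BJ)/def2-SVP; all energies are electronic energies in the gas phase. This step's reaction energy is -56.3 kcal/mol at B3LYP/def2-SVP and -59.7 kcal/mol at B3LYP-D3(BJ)/def2-SVP: the reaction energy shifts by -3.4 kcal/mol. Among the 43 steps counted for this class, the median shift is -2.1 kcal/mol and eight of ten fall between -2.8 kcal/mol and -0.8 kcal/mol; this step, one of those counted, lies under that span. As to a further step of the class, its reaction energy at B3LYP/def2-SVP less 2.1 kcal/mol stands for the one at B3LYP-D3(BJ)/def2-SVP, allowing 1.3 kcal/mol (how far the span above reaches from its median); what the margin covers is the shift's spread among the counted steps, not the error of either level. This step by the rule: -56.3 kcal/mol less 2.1 kcal/mol comes to -58.4 kcal/mol; the calculation at B3LYP-D3(BJ)/def2-SVP has -59.7 kcal/mol, a gap of 1.3 kcal/mol, inside the margin; a step beyond the span's end nearer the median can still lie inside the margin, which is the span's longer side.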